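Let's begin with what is on the board: `C[Si](C)(C)C[C@H:7](C)[C:5](=O)[CH:3]=[N+:8]=[N-:4]>>C[Si](C)(C)C[C@H:7](C)[CH:3]=[C:5]=O.[N:8]#[N:4]`. In the reactant, `C[C@@H:7](C[Si](C)(C)C)[C:5](=O)[CH:3]=[N+:8]=[N-:4]`, the carbonyl carbon C5 carries two groups. On one side stands C7, a stereocentre with a hydrogen, a methyl group and a methylene that leads on to the trimethylsilyl group. On the other side stands C3, which bears one hydrogen and the diazo group, with N8 bonded to C3 and N4 at the outer end. As drawn, N8 holds the formal positive charge and N4 the formal negative charge.

Now the other side of the arrow. In `C[C@H:7]([CH:3]=[C:5]=O)C[Si](C)(C)C`, C7 sits on C3, and C3 and C5 are joined by a double bond, so we have a ketene. The two nitrogens leave as dinitrogen, `[N:8]#[N:4]`. C3 keeps its hydrogen and C5 keeps its oxygen in both drawings. Reading the change off the structures, C7-C3 forms, C7-C5 breaks and C3-N8 breaks, while C5-C3 rises to a double bond and N8-N4 to a triple bond. So C7 moves from C5 to the neighbouring C3, and the nitrogens go.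

That leaves us with open questions. How high is the barrier to all this? Where along the path does the transition state lie? And do C3-N8 and the two bonds at C7 change together, or one after the other?

We fix our terms before we walk the path. Barriers are counted from the minimum at the reactant end of the path; unless something else is named they are given in electronic energy, in the gas phase, at B3LYP-D3(BJ)/def2-SVP. The bond orders are of Wiberg's kind, in the IAO basis and the charges are IAO charges.

We put three bonds on the board: the new bond C7-C3, and the two that are lost, C7-C5 and C3-N8. For our opening view of these three, at 2% of the stretch of the path in which the bonds change the electronic energy at B3LYP-D3(BJ)/def2-SVP in the gas phase is 18.3 kcal/mol above the minimum at the reactant end of the path, with C7-C3 at 2.58 Å (bond order 0.01), C7-C5 at 1.57 Å (0.92), C3-N8 at 1.50 Å (1.12).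

Next we go to the saddle point itself. Where does it sit? In the calculation, the transition state lies at 38% of the stretch of the path in which the bonds change, and judged by how far the bond changes have come, the transition state is central. The climb comes out as a barrier of 47.0 kcal/mol in electronic energy above the minimum at the reactant end of the path at B3LYP-D3(BJ)/def2-SVP in the gas phase, beside a barrier of 38.9 kcal/mol in electronic energy above the minimum at the reactant end of the path at ωB97M-V/def2-TZVP//B3LYP-D3(BJ)/def2-SVP in the gas phase.

And at that saddle point, how do the three bonds stand against one another? At the transition state, C7-C3 is less advanced than C3-N8, and at the transition state, C7-C5 is less advanced than C3-N8.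

Now the sequence over the whole stretch. Along the path C3-N8 changes before C7-C3, and along the path C7-C5 lags behind C3-N8. And the profile as a whole? The path has a single stage.

We go on toward the product end and look once more at what binds C7, and at the distance from C3 to N8. There, at 97% of the stretch of the path in which the bonds change the electronic energy at B3LYP-D3(BJ)/def2-SVP in the gas phase is 0.5 kcal/mol above the minimum at the reactant end of the path, with C7-C3 at 1.57 Å (bond order 0.87), C7-C5 at 2.11 Å (0.09), C3-N8 at 2.89 Å (0.00).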